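`C[Si](C)(C)[C:5]([CH2:9][CH2:7][C:4](F)=[CH2:1])=[CH2:2]`

How high a barrier does this diene with its fluorine and its silicon group have to cross, and where along the path does its transition state sit?

A trimethylsilyl group sits on C5 and a fluorine sits on C4, as drawn here: `C[Si](C)(C)[C:5]([CH2:9][CH2:7][C:4](F)=[CH2:1])=[CH2:2]>>C[Si](C)(C)[C:5](=[CH2:9])[CH2:2][CH2:1][C:4](F)=[CH2:7]`. C5 is doubly bonded to the methylene carbon C2 and singly bonded to C9, while C4 is doubly bonded to the methylene carbon C1 and singly bonded to C7. Neither group stands on C1, C2, C7 or C9. Reading across the arrow, C1-C2 forms and C7-C9 breaks. C4-C7 rises to a double bond, and so does C9-C5, while C1-C4 drops to a single bond, and so does C5-C2.

The step drawn here, read from left to right, is a Cope rearrangement.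

The molecules on the two sides of this step are the same, though atoms have changed places: the step is degenerate.

From the structures one would expect the fluorine and the silyl group to take no direct part in making or breaking bonds, with both on the central carbons of the allyl halves. The forecaster reasoned that both groups could stabilise partial radical character on C4 and C5 and pull the barrier down a little. The forecaster expected a boat arrangement of the six reacting atoms to cost extra energy, with the two allyl halves eclipsed over each other and the silyl group pointing toward C4. It expected that cost to show in the barrier. It reasoned that both bonds would be partial in one cyclic transition state, and that the two should change together. The forecaster concluded that the transition state should lie near the middle of the path, and that the path should run as a single stage.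

Now walk along the path. Energies are given in electronic energy at B3LYP-D3(BJ)/def2-SVP in the gas phase and a barrier is counted from the minimum at the reactant end of the path, unless something else is named. This step's numbers are for its boat transition state. Bond orders are Wiberg bond orders in the IAO basis. Keep your eye on C1-C2 and C7-C9 along the way: at 24% of the stretch of the path in which the bonds change, the electronic energy at B3LYP-D3(BJ)/def2-SVP in the gas phase is 26.3 kcal/mol above the minimum at the reactant end of the path, with C1-C2 at 2.40 Å (bond order 0.14), C7-C9 at 1.86 Å (0.78).

And where on the path does the transition state lie? The transition state lies at 50% of the stretch of the path in which the bonds change. The blind forecast that the transition state would be central holds: at the transition state the two forming and breaking bonds stand, on average, at 50% of their change in bond order; under 40% counts as early and over 60% as late, so it is central; the per cent of the stretch measures something else, the place on the way.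

How high is it? That height comes to a barrier of 41.9 kcal/mol at ωB97M-V/def2-TZVP//B3LYP-D3(BJ)/def2-SVP in the gas phase, in electronic energy, above the minimum at the reactant end of the path. Along the path itself the climb comes out as a barrier of 35.2 kcal/mol at B3LYP-D3(BJ)/def2-SVP in the gas phase, in electronic energy, above the minimum at the reactant end of the path. The blind forecast of 39.0 kcal/mol for the barrier in electronic energy above the minimum at the reactant end of the path at B3LYP-D3(BJ)/def2-SVP in the gas phase came out 3.8 kcal/mol too high.

And the sequence of C1-C2 and C7-C9? The blind forecast that the two bonds would change together along the path is left without a verdict here. The forecast that the path would run in one stage holds: along the path the bonds change in one stage.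

Then come C1-C2 and C7-C9 once more: at 96% of the stretch of the path in which the bonds change, the electronic energy at B3LYP-D3(BJ)/def2-SVP in the gas phase is 15.2 kcal/mol above the minimum at the reactant end of the path, with C1-C2 at 1.65 Å (bond order 0.91), C7-C9 at 2.58 Å (0.05).

The point at 96% of that stretch is not the path's end: its energy stands 15.2 kcal/mol above the minimum at the product end of the path.

The calculation gives a 0.0 kcal/mol reaction energy at B3LYP-D3(BJ)/def2-SVP in the gas phase, in electronic energy, between the minima at the two ends of the path.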